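`CC(C)(C)O[C@H:2]1[CH:5]=[CH:6][C:8]1=O>>CC(C)(C)O/[CH:2]=[CH:5]/[CH:6]=[C:8]=O`

`O=[C:8]1[CH:6]=[CH:5][C@H:2]1c1cccnc1>>O=[C:8]=[CH:6]/[CH:5]=[CH:2]/c1cccnc1`

The pair shown is made of two reactions of a single class: from left to right as drawn, an electrocyclic ring opening of a cyclobutenone to a vinylketene each time.

The single change between the two structures is the group on C2: in the tert-butoxy member a tert-butoxy group, bound to C2 through its oxygen atom, and in the 3-pyridyl member a pyridine ring, bound to C2 through the ring carbon meta to the ring nitrogen. On the left-hand side of each reaction stands a four-membered ring ketone that carries this group on a ring carbon next to the carbonyl carbon. The ring runs C2, C5, C6, C8 and closes back to C2; C8 is the carbonyl carbon, and C5 and C6 are the two alkene carbons. On the right-hand side of each reaction stands an open chain of these four carbons, with the ketene unit at C8. Between the two sides, C8-C2 breaks, so the ring is gone. C5-C2 rises to a double bond, C8-C6 rises to a double bond, and C6-C5 drops to a single bond. On both sides the group sits directly on C2, an atom whose bonds change. On the left-hand side C2 is bound to both C5 and C8; on the right-hand side C2 is the chain end opposite C8, bound to C5 by the double bond, with two atoms lying between C2 and C8.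

Gas phase and electronic energy are common to the four reaction energies; reaction energies are ranked with their signs, the more negative being the lower, and not ranked at 1.0 kcal/mol or less apart; both reaction energies are defined alike: the difference between the reactant and the product, each at its lowest located minimum, with the left-hand side subtracted; the four numbers rest on the structures optimised at B3LYP-D3(BJ)/def2-SVP. The tert-butoxy member has a reaction energy of -9.0 kcal/mol at B3LYP/def2-SVP, the 3-pyridyl member one of -12.0 kcal/mol, so that the 3-pyridyl member lies 3.0 kcal/mol lower. The reaction energies at B3LYP-D3(BJ)/def2-SVP are -7.8 kcal/mol (the tert-butoxy member) and -10.8 kcal/mol (the 3-pyridyl member); the difference comes to 3.0 kcal/mol, and the lower value belongs to the 3-pyridyl member. Run the 3-pyridyl member's reaction forwards and the tert-butoxy member's backwards, on paper: the energy of that exchange is the 3-pyridyl member's reaction energy less the tert-butoxy member's. From B3LYP/def2-SVP to B3LYP-D3(BJ)/def2-SVP, +1.2 kcal/mol is the shift of the tert-butoxy member's reaction energy and +1.2 kcal/mol that of the 3-pyridyl member's; the difference is -3.0 kcal/mol both times: unchanged to the tenth. For 350 pairs from 307 reactions of the class, a reaction energy shifts by 0.6 kcal/mol in the median, a difference by 0.4 kcal/mol (sizes only); eight in ten differences change by 0.8 kcal/mol at most; a lower member is named at B3LYP/def2-SVP in 253 pairs; at B3LYP-D3(BJ)/def2-SVP that member stays lower in 238, gives way in none, and the call is too close in 15; this pair was itself counted. For a pair of the class that was not counted, the difference at B3LYP/def2-SVP is kept as the estimate at B3LYP-D3(BJ)/def2-SVP, with 0.8 kcal/mol either way covering eight cases out of ten; the lower member stays the lower in 238 of 253 pairs that can be ranked; for a single reaction energy the median shift is 0.6 kcal/mol, above the difference's 0.4 kcal/mol yet under two times that; whether either level is right in itself, these counts do not say. In this pair the difference is the same to the tenth at both settings, within the rule's 0.8 kcal/mol; at B3LYP/def2-SVP as at B3LYP-D3(BJ)/def2-SVP, the lower reaction energy belongs to the 3-pyridyl member.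

How often such an estimate holds was counted on some computed cases of the class; for further cases it may hold less often.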